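`[H]/N=N/[N:8]1[O:9][CH:3]1N`

Bonds to account for. C3-O9 breaks. That is the only bond that is lost as drawn, and no new bond forms between atoms that were apart. The other bond to keep an eye on is C3-N8, which joins the same carbon to the ring nitrogen.

Let me lay out the structures. The reactant is `[H]/N=N/[N:8]1[O:9][CH:3]1N`. I see a ring of three atoms: N8, O9 and C3. N8 also carries the chain of two further nitrogens, which ends in a hydrogen. C3 carries an amino group and one hydrogen. The product is `[H]/N=N/[N:8]([O-:9])[CH:3]=[NH2+]`. The small ring is gone. O9 now hangs on N8 alone and bears a formal negative charge. The amino nitrogen is drawn with a double bond to C3 and a formal positive charge. The diazene chain is drawn the same on both sides, so I leave it alone.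

What is open? How long is C3-O9 where the bond changes set in, and what does the energy stand at there? Where on the path does the transition state lie? How stretched is C3-O9 at that place? How high is the barrier?

I need conventions. On words: by bond order is meant the Wiberg bond order in the IAO basis, by charge the IAO charge. On energies: barriers are counted from the minimum at the reactant end of the path; unless something else is named they are given in electronic energy, in the gas phase, at B3LYP-D3(BJ)/def2-SVP.

I begin at the reactant end and look at the ring bond between carbon and oxygen. In the calculation, 3% into the stretch of the path in which the bonds change, the electronic energy at B3LYP-D3(BJ)/def2-SVP in the gas phase stands at 1.2 kcal/mol above the minimum at the reactant end of the path; C3-O9 is 1.45 Å long (bond order 0.84).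

Next I walk on along the same coordinate. The thing to watch is still the distance from C3 to O9, and with it the energy. I want the place where the energy tops out. Where is that? The computed path says that the transition state lies at 98% of the stretch of the path in which the bonds change. The reacting atoms form a ring of three atoms there.

I go to that place and look at the bond again. There, 98% into the stretch of the path in which the bonds change, the electronic energy at B3LYP-D3(BJ)/def2-SVP in the gas phase stands at 23.6 kcal/mol above the minimum at the reactant end of the path; C3-O9 is 2.08 Å long (bond order 0.31).

Does the path take a rest anywhere on the way? On this, the path runs in one stage.

Now the height of the climb, stated as a barrier. For the path itself I take a barrier in electronic energy above the minimum at the reactant end of the path at B3LYP-D3(BJ)/def2-SVP in the gas phase that comes to 23.6 kcal/mol. On the same geometries, the second method yields a barrier in electronic energy above the minimum at the reactant end of the path at ωB97M-V/def2-TZVP//B3LYP-D3(BJ)/def2-SVP in the gas phase that comes to 30.1 kcal/mol.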